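`C[C:5]1=[CH:1][C@H:3]2[O:4][C:6](=O)[C@:7]1(C(F)(F)F)[CH:11]=[CH:10]2>>O=[C:6]=[O:4].C[c:5]1[c:7](C(F)(F)F)[cH:11][cH:10][cH:3][cH:1]1`

`CS[C:5]1=[CH:1][C@@H:3]2[O:4][C:6](=O)[C@@:7]1(C(F)(F)F)[CH:11]=[CH:10]2>>O=[C:6]=[O:4].CS[c:5]1[c:7](C(F)(F)F)[cH:11][cH:10][cH:3][cH:1]1`

The two reactions shown share their class: either one, taken from left to right as drawn, is a retro-Diels-Alder loss of carbon dioxide from the bicyclic adduct of a 2-pyrone and an alkyne.

The single change between the two structures is the group on C5: a methyl group in the methyl member, and a methylthio group, bonded through its sulfur atom, in the methylthio member. The left-hand side of each member is one molecule, a bicyclic lactone with C3 and C7 as its bridgehead atoms. Three bridges join these atoms: C1 and C5 with a double bond between them, C10 and C11 with a double bond between them, and the ester link of O4 and C6, where C6 also carries a carbonyl oxygen. The right-hand side of each member is two molecules: carbon dioxide, built from C6, O4 and that carbonyl oxygen, and a benzene ring of C1, C3, C10, C11, C7 and C5. In both members two bonds break, C7-C6 and C3-O4, and no bond forms between atoms that are unbonded on the left-hand side. O4-C6 rises to a double bond in carbon dioxide. C7-C11, C7-C5, C10-C3 and C3-C1, drawn single, and C11-C10 and C5-C1, drawn double, become bonds of the benzene ring. On the left-hand side the changed group sits on C5, an end of C7-C5 and C5-C1 and the direct neighbour of C7, the atom where C7-C6 breaks. On the right-hand side it sits on C5 of the benzene ring, next to C7 and its trifluoromethyl group.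

Neither the kind of energy nor the medium changes: each number is an electronic reaction energy in the gas phase; lower means more negative or less positive, and a lower member is named only where the two differ by more than 1.0 kcal/mol; both reaction energies are defined alike: the difference between the separate, relaxed molecules of the two sides, with the left-hand side subtracted; structures are not part of the comparison: reactants and products are those optimised at B3LYP-D3(BJ)/def2-SVP for both levels.

At B3LYP-D3(BJ)/def2-SVP the reaction energy of the methyl member is -48.8 kcal/mol and that of the methylthio member -47.6 kcal/mol; the two differ by 1.2 kcal/mol, with the methyl member the lower.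

At B3LYP-D3(BJ)/def2-TZVP the methyl member shows a reaction energy of -55.4 kcal/mol, the methylthio member one of -54.1 kcal/mol; the two differ by 1.3 kcal/mol, with the methyl member the lower.

Run the methylthio member's reaction forwards and the methyl member's backwards, on paper: the energy of that exchange is the methylthio member's reaction energy less the methyl member's.

As the level changes, the methyl member's reaction energy shifts by -6.6 kcal/mol, the methylthio member's by -6.5 kcal/mol; the difference was +1.2 kcal/mol and becomes +1.3 kcal/mol: a change of 0.1 kcal/mol.

In this class, where 326 pairs of 245 reactions are counted, by size, reaction energies shift by 5.4 kcal/mol in the median and differences change by 0.3 kcal/mol; eight in ten differences change by no more than 0.5 kcal/mol; ranking is possible at B3LYP-D3(BJ)/def2-SVP for 247 pairs: at B3LYP-D3(BJ)/def2-TZVP the ranking comes out the same in 228, opposite in none, too close to call in 19; this pair is part of that count.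

For a pair of the class that was not counted, take the difference as it stands at B3LYP-D3(BJ)/def2-SVP and use that value at B3LYP-D3(BJ)/def2-TZVP: eight pairs out of ten stay within 0.5 kcal/mol; of the 247 ranked pairs the ranking survives in 228; the 0.3 kcal/mol of a difference compares with 5.4 kcal/mol for a reaction energy on its own: at least double; whether either level is right in itself, these counts do not say.

This pair: a change of 0.1 kcal/mol in the difference, within the 0.5 kcal/mol that covers eight pairs in ten; the methyl member stays the lower member, at B3LYP-D3(BJ)/def2-SVP and at B3LYP-D3(BJ)/def2-TZVP.

How often such an estimate holds was counted on some computed cases of the class; for further cases it may hold less often.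

With the geometries unchanged, a better level, ωB97M-V/def2-TZVP, gives reaction energies of -45.2 kcal/mol for the methyl member and -44.0 kcal/mol for the methylthio member.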